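`F/[C:9]([CH3:1])=[CH:3]/[CH:5]=[CH:4]\[CH:8]=[CH:7]\F`

Look at the drawing before anything else. C9 carries a fluorine and the methyl carbon C1, and the hydrogen H1 sits on that methyl carbon. C7, at the far end of the chain, carries a fluorine and a hydrogen of its own. Here is the step: `F/[C:9]([CH3:1])=[CH:3]/[CH:5]=[CH:4]\[CH:8]=[CH:7]\F>>F[C:9](=[CH2:1])/[CH:3]=[CH:5]\[CH:4]=[CH:8]/[CH2:7]F`. The step drawn here, read from left to right, is a [1,7]-sigmatropic hydrogen shift.

What has to change? H1-C1 breaks and H1-C7 forms. C1-C9 rises to a double bond, C9-C3 drops to a single bond, C3-C5 rises to a double bond, C5-C4 drops to a single bond, C4-C8 rises to a double bond and C8-C7 drops to a single bond.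

What would you expect from the structures alone? The forecaster reasoned that the chain should reach its reacting shape without isomerising beforehand. It expected this to keep the barrier from climbing. The forecaster thought that the fluorines should neither strongly accelerate nor strongly retard the shift. For the energy of the two sides, it expected a fluorine on a saturated C7 to help the product. It also expected a cost from turning the substituted double bond at C9 into a terminal one. The forecaster concluded that these effects would nearly cancel and leave the product slightly above the reactant.

Now for the climb itself. Energies are given in electronic energy at ωB97M-V/def2-TZVP//B3LYP-D3(BJ)/def2-SVP in the gas phase, unless something else is named, and a barrier is counted from the reactant at its lowest located minimum. The calculation arrives at a barrier of 32.8 kcal/mol in electronic energy above the reactant at its lowest located minimum at ωB97M-V/def2-TZVP//B3LYP-D3(BJ)/def2-SVP in the gas phase. The blind forecast of 27.0 kcal/mol for the barrier in electronic energy above the reactant at its lowest located minimum at ωB97M-V/def2-TZVP//B3LYP-D3(BJ)/def2-SVP in the gas phase came out 5.8 kcal/mol too low.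

Starting from that bare electronic energy, walk through the other kinds of energy. Include the zero-point energy and you have a barrier of 30.3 kcal/mol in electronic energy with zero-point energy above the reactant at its lowest located minimum at ωB97M-V/def2-TZVP//B3LYP-D3(BJ)/def2-SVP in the gas phase. What is the enthalpy of activation? It is the heat taken up on the way to the saddle point at constant pressure. For this step you get a barrier of 29.3 kcal/mol in enthalpy above the reactant at its lowest located minimum at ωB97M-V/def2-TZVP//B3LYP-D3(BJ)/def2-SVP in the gas phase. The next kind brings a barrier of 32.1 kcal/mol in free energy (harmonic, 1 atm) above the reactant at its lowest located minimum at ωB97M-V/def2-TZVP//B3LYP-D3(BJ)/def2-SVP in the gas phase. Change the treatment of the low modes and you reach a barrier of 31.6 kcal/mol in free energy (low modes after Grimme, 1 atm) above the reactant at its lowest located minimum at ωB97M-V/def2-TZVP//B3LYP-D3(BJ)/def2-SVP in the gas phase. And the standard state? The harmonic treatment gives a barrier of 32.1 kcal/mol in free energy (harmonic, 1 M) above the reactant at its lowest located minimum at ωB97M-V/def2-TZVP//B3LYP-D3(BJ)/def2-SVP in the gas phase. The treatment after Grimme gives a barrier of 31.6 kcal/mol in free energy (low modes after Grimme, 1 M) above the reactant at its lowest located minimum at ωB97M-V/def2-TZVP//B3LYP-D3(BJ)/def2-SVP in the gas phase.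

From where do you count? Each barrier so far starts at the reactant's lowest minimum. The minimum at the reactant end of the path is a starting point of its own, and from there the calculation has a barrier of 27.5 kcal/mol in electronic energy above the minimum at the reactant end of the path at ωB97M-V/def2-TZVP//B3LYP-D3(BJ)/def2-SVP in the gas phase.

Where does the step lead? The path ends on a reaction energy in electronic energy between the minima at the two ends of the path at ωB97M-V/def2-TZVP//B3LYP-D3(BJ)/def2-SVP in the gas phase that comes to 4.0 kcal/mol. You also get a reaction energy in electronic energy between the minima at the two ends of the path at B3LYP-D3(BJ)/def2-SVP in the gas phase that comes to 5.5 kcal/mol. Next comes a reaction energy in electronic energy between the separate, relaxed molecules of the two sides at ωB97M-V/def2-TZVP//B3LYP-D3(BJ)/def2-SVP in the gas phase that comes to 6.9 kcal/mol. The blind forecast of 3.0 kcal/mol for the reaction energy in electronic energy between the separate, relaxed molecules of the two sides at ωB97M-V/def2-TZVP//B3LYP-D3(BJ)/def2-SVP in the gas phase came out 3.9 kcal/mol too low.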